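`O=[c:2]1[o:3][c:9](-c2cccc(C3OCCO3)c2)[n:4][s:6]1`

A carbonyl oxygen sits on C2, which stands between O3 and S6, and a benzene ring sits on C9, which stands between O3 and N4. N4 is bonded to S6, and this link completes the heterocycle. That heterocycle is a ring of five atoms: two carbons, one oxygen, one nitrogen and one sulfur. The benzene ring bears a second substituent meta to the heterocycle, a saturated ring of five atoms with two oxygens in it, attached through the carbon that stands between those two oxygens. The step as drawn is `O=[c:2]1[o:3][c:9](-c2cccc(C3OCCO3)c2)[n:4][s:6]1>>O=[C:2]=[O:3].c1cc(C2OCCO2)cc([C:9]#[N+:4][S-:6])c1`. The step drawn here, read from left to right, is a loss of carbon dioxide from a 1,3,4-oxathiazol-2-one to a nitrile sulfide. The product side holds two molecules. One is carbon dioxide, `O=[C:2]=[O:3]`, in which C2 carries its carbonyl oxygen and O3, each by a double bond. The other is `[S-:6][N+:4]#[C:9]c1cccc(C2OCCO2)c1`, an open chain that runs from the benzene ring through C9 and N4 to S6. Two bonds break: C9-O3 and S6-C2. With both gone the heterocycle is open, and C2 leaves with O3 and the carbonyl oxygen as one small molecule. No new bond joins atoms that were apart on the reactant side. C2-O3 rises to a double bond. C9-N4 is drawn as a triple bond on the product side. S6, with two ring neighbours in the reactant, ends with N4 as its one partner. The chain carries formal charges, plus on N4 and minus on S6, and the reactant as drawn carries none. Reaction energies are differences between the separate, relaxed molecules of the two sides; both levels are run on one set of geometries, from B3LYP-D3(BJ)/def2-SVP; the energies are electronic, in the gas phase. For this step the calculation gives a reaction energy of 14.4 kcal/mol at B3LYP-D3(BJ)/def2-SVP and of 21.7 kcal/mol at ωB97M-V/def2-TZVP: a shift of +7.3 kcal/mol. Among the 261 steps counted for this class, the shift has its median at +7.5 kcal/mol; +6.1 kcal/mol to +9.0 kcal/mol holds eight of ten; among those counted, this step lies inside that span. As to a further step of the class, its reaction energy at B3LYP-D3(BJ)/def2-SVP plus 7.5 kcal/mol stands for the one at ωB97M-V/def2-TZVP; 1.5 kcal/mol is the margin (how far that span reaches from its median); it is the shift's spread that the margin measures: how near either level comes to the true value is another matter. On this step: 14.4 kcal/mol plus 7.5 kcal/mol gives 21.9 kcal/mol, where ωB97M-V/def2-TZVP gives 21.7 kcal/mol, 0.2 kcal/mol away, inside the margin.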